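`COc1ccc([C:4]#[N+:8][CH-:5][C:3](OC)=[O:2])cc1`

A para-methoxyphenyl group sits on C4 and a methoxy group on C3 in the reaction `COc1ccc([C:4]#[N+:8][CH-:5][C:3](OC)=[O:2])cc1>>COc1ccc(-[c:4]2[o:2][c:3](OC)[cH:5][n:8]2)cc1`. The step drawn here, read from left to right, is a ring closure of a C-acyl nitrile ylide to an oxazole. In the reactant `CO[C:3](=[O:2])[CH-:5][N+:8]#[C:4]c1ccc(OC)cc1`, five labelled atoms make up an open chain: C4, triply bonded to N8; N8, which carries the formal positive charge; C5, which carries the formal negative charge and one hydrogen; C3, the carbonyl carbon of an ester group; and O2, the carbonyl oxygen of that ester. The two ends of this chain, C4 and O2, are the atoms that join: C4-O2 forms and closes the ring. C3-O2 drops to a single bond, C5-C3 gains double-bond character, and the triple bond C4-N8 of the reactant is drawn as a double bond in the product. The formal charges on N8 and C5 are gone in the product `COc1ccc(-[c:4]2[n:8][cH:5][c:3](OC)[o:2]2)cc1`, which is drawn neutral. This product is an oxazole, a five-membered ring of three carbons, one nitrogen and one oxygen. The ester group of the reactant is taken into that ring: its carbonyl carbon C3 and its oxygen O2 are ring atoms in the product, and its methoxy group stands directly on the ring. Barriers are told in electronic energy, at B3LYP-D3(BJ)/def2-SVP; the zero of every barrier is the reactant at its lowest located minimum; no structure was relaxed in a solvent model: each such model acts on the gas-phase geometries as they are. For this step the calculation gives a barrier of 7.9 kcal/mol in the gas phase and of 9.1 kcal/mol in a conductor-like polarizable continuum model of toluene, a shift of +1.2 kcal/mol with the change of medium. Taking the 38 counted steps of the class together, the shifts centre on a median of +0.6 kcal/mol, with eight of ten inside +0.3 kcal/mol to +0.9 kcal/mol; this step belongs to those counted and lies above that span. Where a further step of this class comes in, the estimate of the barrier in the conductor-like model of toluene is the value in the gas phase plus 0.6 kcal/mol, in most cases within 0.3 kcal/mol, the farthest that the span runs from its median; the margin tells how well the one medium's barrier can stand in for the other's, nothing on the continuum model's accuracy. Taking this step as the case, 7.9 kcal/mol plus 0.6 kcal/mol is 8.5 kcal/mol; the barrier computed in the conductor-like model of toluene is 9.1 kcal/mol, so that 0.6 kcal/mol lies between the two, outside the margin; with nothing added the gap would be 1.2 kcal/mol.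

How often such an estimate holds was counted on some computed cases of the class; for further cases it may hold less often.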